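`FC(F)(F)[C:1]#[N+:7][O-:4].C[C:2]1=[CH:6]C1`

A trifluoromethyl group sits on C1, the carbon of the nitrile oxide, and a methyl group sits on C2, one alkene carbon of the cyclopropene, while C6, the other alkene carbon, carries a hydrogen: `FC(F)(F)[C:1]#[N+:7][O-:4].C[C:2]1=[CH:6]C1>>C[C@:2]12C[C@H:6]1[C:1](C(F)(F)F)=[N:7][O:4]2`. The nitrile oxide is drawn as a chain of three atoms, C1, N7 and O4, with a triple bond between C1 and N7, a formal positive charge on N7 and a formal negative charge on O4. C1 has two neighbours as drawn, the carbon of the trifluoromethyl group and N7; O4 has one, N7. The cyclopropene is a three-membered ring of C2, C6 and one methylene carbon, and the double bond between C2 and C6 lies inside that ring. The two ends of the chain and the two ends of the double bond can pair in two ways, and the drawn product shows one of them: O4 joins the methyl-bearing C2, and C1 joins C6. So C1-C6 forms and O4-C2 forms in the same step. C6-C2 drops to a single bond, and C1-N7 drops to a double bond. The methylene carbon stays bonded to both C2 and C6, so the three-membered ring remains in the product. That product also holds a five-membered ring of C1, N7, O4, C2 and C6, which shares the bond between C2 and C6 with the three-membered ring. C2 carries four single bonds, to the methyl carbon, the methylene carbon, C6 and O4, and the formal charges on N7 and O4 are gone. At the saddle point the reacting atoms form a ring of five atoms. No structure was relaxed in a solvent: each number there rests on single points at the gas-phase geometries and is set against the gas phase; energies are electronic, at B3LYP-D3(BJ)/def2-SVP, the barrier counted from the complex of the two partners; 0.5 kcal/mol or less counts as about the same. For this cycloaddition the calculation gives a barrier of 9.5 kcal/mol in the gas phase. In acetonitrile the conductor-like model raises the barrier by 0.1 kcal/mol and SMD raises it by 0.7 kcal/mol: the first counts as about the same as in the gas phase. In toluene the conductor-like model leaves the barrier unchanged to the tenth of a kcal/mol and SMD raises it by 0.7 kcal/mol: the first counts as about the same as in the gas phase. In the conductor-like model the barrier comes out about the same in acetonitrile and in toluene: 0.1 kcal/mol apart. Charges are IAO charges. The labelled atoms are C1, N7 and O4 of the nitrile oxide and C2 and C6 of the cyclopropene; at them C1-C6 and O4-C2 form, C1-N7 drops to a double bond and C6-C2 drops to a single bond. The labelled atoms bear about as much charge, whatever its sign, at the transition state as at the reactant end of the path. Of every 100 steps computed alike whose labelled atoms bear about as much charge, signs aside, at the transition state, acetonitrile in the conductor-like model lowers the barrier in 51, leaves it about the same in 33 and raises it in 16: this step is one of the 33 with about the same barrier; in SMD acetonitrile raises this step's barrier.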